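The chloro member is drawn as `C/[N+:8]([CH2-:5])=[CH:3]/[C:6](C)=[O:4].Cl[C:1]#[CH:10]>>C[N:8]1[CH2:5][CH:10]=[C:1](Cl)[C@@H:3]1[C:6](C)=[O:4]`, and the methoxy member as `C/[N+:8]([CH2-:5])=[CH:3]/[C:6](C)=[O:4].CO[C:1]#[CH:10]>>CO[C:1]1=[CH:10][CH2:5][N:8](C)[C@H:3]1[C:6](C)=[O:4]`. Read from left to right, both reactions drawn here are of one class: each is a 1,3-dipolar cycloaddition of an azomethine ylide to an alkyne.

The azomethine ylide is one and the same molecule in the chloro member and the methoxy member. Its nitrogen N8 carries a formal positive charge and a methyl group. N8 is joined to C5, a methylene end with a formal negative charge, and by a double bond to C3, a methine carbon. C3 bears an acetyl group, with C6 as its carbonyl carbon and O4 as its oxygen. The partner in each member is a terminal alkyne, with a hydrogen atom on C10 and the changed group on C1. In both members two bonds form, C3-C1 and C5-C10, and no bond breaks. The triple bond C1-C10 becomes a double bond, and the double bond C3-N8 becomes a single bond. The one group that is changed stands on C1, an atom that gains a bond: a chlorine atom in the chloro member, and a methoxy group, attached through its oxygen, in the methoxy member. Each product holds a five-membered ring with one nitrogen atom and one carbon-carbon double bond. In that ring, C1 is one end of the double bond and is bonded to C3, the carbon with the acetyl group.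

Both kinds of energy rest on the geometries computed at B3LYP-D3(BJ)/def2-SVP, and the harmonic frequencies are computed there too; the numbers compared are barriers at B3LYP-D3(BJ)/def2-SVP in the gas phase; two barriers that lie 1.0 kcal/mol or less apart count as too close to call; both members' barriers are counted from the separated molecules; 298.15 K and 1 atm, ideal gas, are the conditions of the free energies; at the saddle point the two molecules move as one: of two molecules' translation and rotation only one molecule's is left, and the free energy counts that loss where the electronic energy does not. For the chloro member the barrier in electronic energy is 2.0 kcal/mol, for the methoxy member it is 2.0 kcal/mol: the two are the same to the tenth, too close to call. In free energy one finds a barrier of 13.6 kcal/mol for the chloro member and of 15.2 kcal/mol for the methoxy member: the chloro member has the lower barrier, by 1.6 kcal/mol. Between electronic energy and free energy the two barriers move by +11.6 kcal/mol (the chloro member) and +13.2 kcal/mol (the methoxy member); with its sign, as the methoxy member's barrier less the chloro member's, the gap reads 0.0 kcal/mol and then +1.6 kcal/mol: a move of 1.6 kcal/mol. Taking the counted pairs of the class together, 32 pairs of 41 reactions, by size, the median move is 13.5 kcal/mol for a barrier and 0.5 kcal/mol for a gap, and eight gaps of ten move by 1.2 kcal/mol or less; taken over the 16 pairs whose gap is called in electronic energy: the same order in free energy in 14, the other order in none, too close to call in 2; this pair is one of those counted. Where a further pair of the class comes in, the gap in free energy is usually found within 1.2 kcal/mol of the gap in electronic energy; a barrier by itself moves by 13.5 kcal/mol in the median, at least twice as far as a gap (0.5 kcal/mol); what is counted is what the change of the kind of energy does to a pair's gap, not the error of the harmonic treatment. Worked on this pair: a move of 1.6 kcal/mol, beyond the allowance of 1.2 kcal/mol; the order of the two is too close to call in electronic energy and called in free energy, with the chloro member the lower.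

How often such an estimate holds was counted on some computed cases of the class; for further cases it may hold less often.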